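The groups on the reacting atoms can be read directly from the drawn reaction, `CO/[C:4](=[N:8]\C)[N-:5][N+:7]#[C:1]c1cccc(C#N)c1>>CO[c:4]1[n:8](C)[c:1](-c2cccc(C#N)c2)[n:7][n:5]1`. As drawn, from left to right, this step is a ring closure of an N-imidoyl nitrile imine to a 4H-1,2,4-triazole. In the reactant, C1 bears a phenyl ring with a cyano group in the meta position, and a triple bond joins C1 to N7. N7 carries a formal positive charge, and its neighbour N5 carries a formal negative charge; these three atoms make up the nitrile imine unit. N5 is bonded to C4, the imidoyl carbon. C4 bears a methoxy group through its oxygen and is joined by a double bond to N8, which bears a methyl group. The five atoms C1, N7, N5, C4 and N8 thus form an open chain with C1 and N8 at its ends, and no bond links these two atoms in the reactant. The one bond that forms is C1-N8. C1-N7 drops to a double bond, C4-N8 drops to a single bond, and N5-C4 rises to a double bond. The product, `CO[c:4]1[n:5][n:7][c:1](-c2cccc(C#N)c2)[n:8]1C`, is a neutral molecule with a new five-membered ring. N5 and N7 are uncharged ring nitrogens in it. C1 now bears N8 beside the substituted phenyl ring, and N8 bears C1 beside C4 and its methyl group. Geometries from B3LYP-D3(BJ)/def2-SVP; on them electronic energies in the gas phase, barriers from the reactant at its lowest located minimum. At B3LYP-D3(BJ)/def2-SVP this step's barrier is 5.5 kcal/mol, at B3LYP-D3(BJ)/def2-TZVP 5.6 kcal/mol: a move by +0.1 kcal/mol. The median move among 65 steps of its class computed alike is -0.2 kcal/mol; the middle eight tenths reach from -0.5 kcal/mol to +0.2 kcal/mol: this step lies inside that span. A small median move, -0.2 kcal/mol: the allowance is what to mind; on a next step computed alike the B3LYP-D3(BJ)/def2-SVP barrier and the class's median together estimate the barrier that B3LYP-D3(BJ)/def2-TZVP would give, allowance 0.4 kcal/mol: among the steps counted the allowance covered eight of ten or more. The bare distance between this step's two barriers is 0.1 kcal/mol; the class's median added gives a sum of 5.3 kcal/mol, 0.3 kcal/mol away: within the allowance; here the barrier at B3LYP-D3(BJ)/def2-SVP taken as it is lies nearer than the sum. This step is itself among the 65 steps counted.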